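Read off the drawing, `c1c(Cn2c3cc([c:9]([Cl:1])cc3nc2C(F)(F)F)Cl)cc(cc1)[N+](=O)[O-].c1[c:7](ccc(c1)F)[O-:8]>>c1cc(cc(c1)[N+](=O)[O-])Cn1c2cc(Cl)[c:9](cc2nc1C(F)(F)F)[O:8][c:7]1ccc(F)cc1.[Cl-:1]`, the ring carbon C9 carries Cl1. One neighbouring ring carbon carries a second chlorine, and the other neighbour carries a hydrogen. This six-membered ring is fused to a five-membered ring with two nitrogens. The carbon between those nitrogens bears the trifluoromethyl group, and one nitrogen bears a benzyl group whose own ring holds the nitro group. The ring of C9 has no nitro group. On the other partner, O8 holds the negative charge and is bonded to C7, with fluorine para to C7.

Which bonds have to change? C9-O8 forms and C9-Cl1 breaks, and Cl1 leaves as chloride. The step is an attack of an anion at a halogen-bearing aromatic carbon.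

How hard should this attack be? The forecaster reasoned that charge from attack at C9 would reach neither the imine-type nitrogen nor the carbon bearing the trifluoromethyl group. It reasoned that activation of the ring would be mostly inductive. The forecaster judged the 4-fluorophenoxide to be a modest nucleophile. The forecaster assumed that the two partners would begin firmly bound as ion and dipole. It reasoned that this stabilization should add to the height of the barrier.

What shape should the transition state have? The forecaster pictured the phenoxide pushed in firmly against a poorly stabilized ring. It expected the carbon-oxygen bond to be well formed but long. It expected C9-Cl1 to be stretched, with chloride gone substantially but incompletely.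

What does the calculation make of that shape? Wiberg bond orders and charges stem from GFN2-xTB. The computed structure has lengths of 1.68 Å for C9-O8 and 1.83 Å for C9-Cl1 in the transition state. Beside these stand a C9-Cl1 distance of 1.74 Å in the path's first minimum and a C9-O8 distance of 1.38 Å in the path's last minimum. For the forming bond, the blind forecast of 1.83 Å for C9-O8 at the saddle point is 0.15 Å longer than the calculated value. The guess of 2.09 Å for C9-Cl1 is 0.26 Å longer than the calculated value.

How do the bonds around the reacting carbon look in terms of bond order? The saddle point carries a bond order of 0.60 for C9-O8, a bond order of 0.87 for C9-Cl1 and a bond order of 1.13 for C7-O8.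

How high is the barrier? The measure is gas-phase free energy (1 atm, 298 K, Grimme's treatment of low modes), from the complex of both partners, save where noted. Both geometries and energies were taken from a neural network potential, OrbMol v2. The calculation arrives at a barrier of 23.3 kcal/mol. The blind forecast of 23.0 kcal/mol for the barrier lies 0.3 kcal/mol under the calculated value. A single starting conformer underlies the barrier.

And where does the step come out? The whole step carries a -23.3 kcal/mol reaction energy from the first minimum to the last, the products staying together as one complex. The potential imitates ωB97M-V/def2-TZVPD. The energy of the saddle point was lowered by three tenths of a kcal/mol, to agree with DFT on related steps.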